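In `Fc1c(NC(N(c2ccc(SC(F)(F)F)c[c:9]2)C[CH:4]=[CH2:2])=O)cccc1Cl>>S(C(F)(F)F)c1ccc2N(C(=O)Nc3c(F)c(Cl)ccc3)C[CH:4][CH2:2][c:9]2c1`, the reactant, drawn plainly, is `c1cc(c(F)c(Cl)c1)NC(=O)N(CC=C)c1ccc(SC(F)(F)F)c[c]1`, with an open valence on the ring carbon C9. Next to C9 stands the ring carbon that bears a urea nitrogen. On the other side, two ring atoms from C9, sits a trifluoromethylthio group. The same urea nitrogen carries the allyl group, in which C2 is the methylene end of the double bond and C4 is the inner alkene carbon. The second urea nitrogen bears a chlorofluorophenyl ring, which stands apart from the reacting atoms.

In the drawn product, which alkene carbon is bonded to C9, and where does the open valence stand? The answer lies in the labels: C2-C9 forms, and C2-C4 turns into a single bond. In the product, C4 carries the open valence and is a member of the new ring. This is a six-membered ring closure by an aryl radical on an allyl group.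

How far apart are C2 and C9 at the saddle, and how long is the double bond there? The optimised structure shows a C2-C9 length of 2.32 Å at the saddle point and a C2-C4 distance of 1.35 Å at the saddle. For comparison, the two other pictures give C2-C4 measuring 1.32 Å in the path's first minimum, a C2-C4 distance of 1.49 Å at the end of the path and a C2-C9 distance of 1.51 Å at the path's end.

What is the barrier, and where does the step end? For the energies, barriers count from the reactant-side minimum, as gas-phase free energy (low modes treated after Grimme, 298 K, 1 atm). Both geometries and energies are those of OrbMol v2, which is a neural network potential. The ring closure has a barrier of 4.6 kcal/mol. The calculation assigns the step a -38.5 kcal/mol reaction energy, between the path's two minima. The path was traced from one initial conformer. The potential imitates ωB97M-V/def2-TZVPD.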